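Two new bonds have to be made in `c1ccc([N+:2](=[CH2:9])[O-:1])cc1.C[C:4]([N+](=O)[O-])=[CH2:5]>>C[C@@:4]1([N+](=O)[O-])[O:1][N:2](c2ccccc2)[CH2:9][CH2:5]1`: C9-C5 and O1-C4. On the way, C9-N2 drops to a single bond and C5-C4 drops to a single bond. Read from the drawing, O1 stays on N2 and a ring closes with five atoms: O1, N2, C9, C5 and C4. The step drawn here, read from left to right, is a 1,3-dipolar cycloaddition of a nitrone to an alkene. The transition state is endo, with the nitro group as the reference, and the reacting atoms form a ring of five atoms in it.

How high is the barrier of this step? Which kind of energy is quoted, and from which zero is it counted? For what follows, unless something else is named, an energy here is an electronic energy at ωB97M-V/def2-TZVP on geometries from B3LYP-D3(BJ)/def2-SVP in the gas phase and a barrier is counted from the separated molecules. The step then has a barrier of 4.0 kcal/mol above the separated molecules, in electronic energy at ωB97M-V/def2-TZVP//B3LYP-D3(BJ)/def2-SVP in the gas phase. Zero-point energy is the next term, and with it the step has a barrier of 5.5 kcal/mol above the separated molecules, in electronic energy with zero-point energy at ωB97M-V/def2-TZVP//B3LYP-D3(BJ)/def2-SVP in the gas phase.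

The enthalpy of activation is the difference in enthalpy between the transition state and the starting point of the count, the electronic energy with zero-point and thermal vibrational terms included. For this step the calculation finds a barrier of 5.0 kcal/mol above the separated molecules, in enthalpy at ωB97M-V/def2-TZVP//B3LYP-D3(BJ)/def2-SVP in the gas phase. The free energy of the step gives a barrier of 18.6 kcal/mol above the separated molecules, in free energy (harmonic, 1 atm) at ωB97M-V/def2-TZVP//B3LYP-D3(BJ)/def2-SVP in the gas phase. Treating the low modes after Grimme yields a barrier of 19.3 kcal/mol above the separated molecules, in free energy (low modes after Grimme, 1 atm) at ωB97M-V/def2-TZVP//B3LYP-D3(BJ)/def2-SVP in the gas phase. With the other standard state, the step has a barrier of 16.7 kcal/mol above the separated molecules, in free energy (harmonic, 1 M) at ωB97M-V/def2-TZVP//B3LYP-D3(BJ)/def2-SVP in the gas phase, and the treatment of low modes yields a barrier of 17.4 kcal/mol above the separated molecules, in free energy (low modes after Grimme, 1 M) at ωB97M-V/def2-TZVP//B3LYP-D3(BJ)/def2-SVP in the gas phase.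

Every number so far starts from the separated molecules. The two partners also form a complex, and that minimum stands at the reactant end of the path. Counted from it, the electronic energy gives a barrier of 12.4 kcal/mol above the complex of the two partners, in electronic energy at ωB97M-V/def2-TZVP//B3LYP-D3(BJ)/def2-SVP in the gas phase. Zero-point energy gives a barrier of 13.0 kcal/mol above the complex of the two partners, in electronic energy with zero-point energy at ωB97M-V/def2-TZVP//B3LYP-D3(BJ)/def2-SVP in the gas phase. The enthalpy from this zero comes out as a barrier of 12.0 kcal/mol above the complex of the two partners, in enthalpy at ωB97M-V/def2-TZVP//B3LYP-D3(BJ)/def2-SVP in the gas phase. The free energy from this zero gives a barrier of 14.8 kcal/mol above the complex of the two partners, in free energy (harmonic, 1 atm) at ωB97M-V/def2-TZVP//B3LYP-D3(BJ)/def2-SVP in the gas phase, and the low modes after Grimme give a barrier of 14.2 kcal/mol above the complex of the two partners, in free energy (low modes after Grimme, 1 atm) at ωB97M-V/def2-TZVP//B3LYP-D3(BJ)/def2-SVP in the gas phase. The other standard state gives a barrier of 14.8 kcal/mol above the complex of the two partners, in free energy (harmonic, 1 M) at ωB97M-V/def2-TZVP//B3LYP-D3(BJ)/def2-SVP in the gas phase and a barrier of 14.2 kcal/mol above the complex of the two partners, in free energy (low modes after Grimme, 1 M) at ωB97M-V/def2-TZVP//B3LYP-D3(BJ)/def2-SVP in the gas phase.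

How far apart do the two zeros lie? In the calculation, counted from the complex of the two partners the barrier in electronic energy at B3LYP-D3(BJ)/def2-SVP in the gas phase is 11.3 kcal/mol higher than counted from the separated molecules. Keep basis-set superposition in mind: with a double-zeta basis, partners that sit close use each other's basis functions, so the complex and the saddle point both come out a few kcal/mol too low relative to the separated molecules.

Where does the step lead? The ring closure has a -27.6 kcal/mol reaction energy between the minima at the two ends of the path, in electronic energy at B3LYP-D3(BJ)/def2-SVP in the gas phase. The same closure has a -33.2 kcal/mol reaction energy between the minima at the two ends of the path, in electronic energy at ωB97M-V/def2-TZVP//B3LYP-D3(BJ)/def2-SVP in the gas phase.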